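Of the bonds to be made and broken in `O=c1o[cH:6][cH:7][cH:5][cH:9]1.Clc1cccc([CH:3]=[CH2:1])c1>>O=C1O[C@H:6]2[CH:7]=[CH:5][C@@H:9]1[CH2:1][C@H:3]2c1cccc(Cl)c1`, the drawing has two to make, C9-C1 and C6-C3, and none to break outright; the other changes are changes of bond multiplicity. The step drawn here, read from left to right, is a Diels-Alder reaction of a 2-pyrone with an alkene. The pyrone is a six-membered ring of five carbons and one oxygen, with a carbonyl group on a ring carbon next to the oxygen. Its other four ring carbons are C6, C7, C5 and C9, each bearing one hydrogen; C6 is bonded to the ring oxygen and C9 to the carbonyl carbon. Drawn with localised double bonds, the ring has C7-C6 and C9-C5 as double bonds and C5-C7 as a single bond. The alkene partner is a styrene: a vinyl group on a benzene ring that carries a chlorine at the meta position. Its terminal carbon C1 is a methylene end, and C3 bears one hydrogen and the chlorophenyl ring. The new bond C6-C3 joins the carbon bearing the ring oxygen to the carbon bearing the chlorophenyl ring, and the new bond C9-C1 joins the carbon attached to the carbonyl carbon to the methylene end. C1-C3 drops to a single bond. C7-C6 and C9-C5 each drop to a single bond, and C5-C7 rises to a double bond. The product is a bicyclic lactone with C6 and C9 as its bridgeheads, linked by three bridges of two atoms each: C7 and C5, C3 and C1, and the ring oxygen with the carbonyl carbon. Its drawing specifies the configuration at C6, C9 and C3. Reaction energies are differences between the separate, relaxed molecules of the two sides; electronic energies in the gas phase are used throughout; only the level of the energy changes: the geometries are those of B3LYP-D3(BJ)/def2-SVP. This step's reaction energy is -25.1 kcal/mol at M06-2X/def2-TZVP and -29.0 kcal/mol at ωB97M-V/def2-TZVP: a shift of -3.9 kcal/mol. For this class (317 counted steps), the median shift is -4.1 kcal/mol, with eight of ten between -4.7 kcal/mol and -3.5 kcal/mol; this step is among those counted and lies inside that span. Given a further step of the class, take 4.1 kcal/mol off the value at M06-2X/def2-TZVP, and the result estimates its reaction energy at ωB97M-V/def2-TZVP; the margin is 0.6 kcal/mol, that span's farthest reach from its median; it is the shift's spread that the margin measures: how near either level comes to the true value is another matter. For this step the rule yields -25.1 kcal/mol less 4.1 kcal/mol, that is -29.2 kcal/mol; the calculation at ωB97M-V/def2-TZVP has -29.0 kcal/mol; 0.2 kcal/mol apart, inside the margin.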